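Bonds to make and to break, by label, in `N#CC[N:9]=[N+:2]=[N-:8].C/[CH:5]=[CH:1]/C>>C[C@H:5]1[N:9](CC#N)[N:2]=[N:8][C@@H:1]1C`. The step drawn here, read from left to right, is a 1,3-dipolar cycloaddition of an azide to an alkene. New on the product side are N9-C5 and N8-C1, two bonds, each running from an end nitrogen of the azide to a carbon of the alkene. Gone on the product side are the second bond between N9 and N2 and the second bond between C5 and C1: N9-N2 drops to a single bond, and C5-C1 drops to a single bond. On the left stand two molecules. `N#CC[N:9]=[N+:2]=[N-:8]`, cyanomethyl azide, holds a chain of three nitrogens, N9, N2 and N8, with a formal plus charge on N2 and a formal minus charge on N8; N9 carries a methylene carbon, and that carbon carries the cyano group. `C/[CH:5]=[CH:1]/C` is a four-carbon alkene drawn trans, and its double-bonded carbons C5 and C1 each bear one hydrogen and one methyl group. On the right stands one molecule, `C[C@@H:5]1[C@@H:1](C)[N:8]=[N:2][N:9]1CC#N`, a five-membered ring of N9, N2, N8, C1 and C5, with a double bond between N2 and N8 and no formal charges. N9 has three neighbours: N2, C5 and the methylene carbon. C5 and C1 are both stereocentres as drawn. By reaction energy is meant the difference between the separate, relaxed molecules of the two sides; the energies are electronic, in the gas phase; the two levels differ in how the energy is computed, not in the structures: the geometries are those of B3LYP-D3(BJ)/def2-SVP. This step's reaction energy reads -32.5 kcal/mol at B3LYP-D3(BJ)/def2-SVP and -35.9 kcal/mol at ωB97M-V/def2-TZVP: the reaction energy shifts by -3.4 kcal/mol. Within the class, over 636 counted steps, the median shift is -2.8 kcal/mol and eight of ten fall between -3.9 kcal/mol and -1.6 kcal/mol; among those counted, this step lies inside that span. As to a further step of the class, take 2.8 kcal/mol off the value at B3LYP-D3(BJ)/def2-SVP, and the result estimates that step's reaction energy at ωB97M-V/def2-TZVP, give or take 1.2 kcal/mol, as far as that span reaches from the median; what the margin covers is the shift's spread among the counted steps, not the error of either level. Worked on this step, -32.5 kcal/mol less 2.8 kcal/mol makes -35.3 kcal/mol; at ωB97M-V/def2-TZVP the calculation gives -35.9 kcal/mol; the difference, 0.6 kcal/mol, is inside the margin.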